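`CCOC(=O)[C:6]1=[CH:9][C@H:2](C)[N:1]=[N:3][CH2:7]1`

The ethyl ester group sits on C6 and the methyl group on C2, both on the ring at the left of `CCOC(=O)[C:6]1=[CH:9][C@H:2](C)[N:1]=[N:3][CH2:7]1>>CCOC(=O)[C:6](/[CH:9]=[CH:2]/C)=[CH2:7].[N:1]#[N:3]`. As drawn, from left to right, this step is a retro-Diels-Alder loss of dinitrogen from a 3,6-dihydropyridazine to a diene. The ring has six members: C6, C9, C2, N1, N3 and C7 in that order, with C7 closing back to C6. C6 is doubly bonded to C9, which bears one hydrogen. C2 bears one hydrogen beside its methyl group, is a stereocentre as drawn, and is bonded to C9 and N1. C7 is a methylene group between C6 and N3. N1 and N3 are joined by a double bond. C2-N1 and C7-N3 break in the same step. N3-N1 rises to a triple bond, and that pair of atoms leaves as dinitrogen. C2-C9 rises to a double bond, C6-C7 rises to a double bond, and C9-C6 drops to a single bond. The organic product is an open chain: C7 is a terminal methylene group on C6, and the new alkene between C9 and C2 is drawn trans, with the methyl group on C2 opposite C6. Every structure stays as optimised in the gas phase; a solvent model changes the energy alone; as its zero a barrier has the reactant at its lowest located minimum; all barriers rest on electronic energies from B3LYP-D3(BJ)/def2-SVP. In the gas phase this step's barrier is 7.8 kcal/mol; in a conductor-like polarizable continuum model of acetonitrile it is 9.5 kcal/mol, and the shift is +1.7 kcal/mol. Among the steps counted for the class, 345 in all, the barrier shifts by a median of +1.9 kcal/mol, in eight of ten steps by +0.8 kcal/mol to +2.3 kcal/mol; this step, itself counted, lies within that span. When a further step of the class is taken up, to get the barrier in the conductor-like model of acetonitrile, add 1.9 kcal/mol to the one in the gas phase; the margin on that is 1.1 kcal/mol, the farthest that the span runs from its median; such a margin leaves the continuum model's own error aside; the margin of this class is larger than half of its median shift (1.1 kcal/mol against 1.9 kcal/mol): in eight of ten counted steps the barrier shifts the same way, by +0.8 kcal/mol at one end and +2.3 kcal/mol at the other. Worked through for this step, 7.8 kcal/mol plus 1.9 kcal/mol equals 9.7 kcal/mol, while the conductor-like model of acetonitrile gives 9.5 kcal/mol; the two lie 0.2 kcal/mol apart, inside the margin; the barrier in the gas phase, left as it is, lies 1.7 kcal/mol from the value computed in the conductor-like model of acetonitrile.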